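`CO[C:7]1=[C:4](OC)[C@H:6](C(C)(C)C)[C:2]1=O`

A methoxy group stands on C7 and a second methoxy group on C4, and these two carbons are joined by the double bond of the ring. C6, the neighbour of C4, carries a tert-butyl group and one hydrogen, and it is the one stereogenic centre of the molecule. C2, the neighbour of both C6 and C7, is the carbonyl carbon and bears no further group. The labelled reactant is `CO[C:7]1=[C:4](OC)[C@H:6](C(C)(C)C)[C:2]1=O`. The reactant `COC1=C(OC)[C@H](C(C)(C)C)C1=O` is a ketone in a four-membered carbon ring, and that ring holds one carbon-carbon double bond.

The reaction has one molecule going in and one coming out, and the two are isomers. C2-C6 breaks, and this opens the ring; no link forms between atoms that were unbonded in the reactant. The three other ring bonds all remain, with a new order: C2-C7 rises to a double bond, C4-C6 rises to a double bond, and C7-C4 drops to a single bond. Neither the methoxy oxygens nor the carbons of the tert-butyl group are among the atoms whose bonds change.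

The product `CO[C:7](=[C:2]=O)/[C:4](=[CH:6]/C(C)(C)C)OC` is an open-chain ketene. Its chain runs from the carbonyl oxygen through C2, C7 and C4 to C6, and each group stays on the carbon that carried it in the ring. C2 keeps its oxygen and is the central carbon of the ketene unit. C7 keeps its methoxy group and is the ketene's other carbon. C4 keeps the second methoxy group, and C6, at the end of the chain, keeps its hydrogen and the tert-butyl group. The stereogenic centre at C6 is gone. In the product as drawn, the double bond between C4 and C6 has the tert-butyl group and the methoxy group of C4 on the same side.

For this reaction's class there is a card, counted over 35 reactions that we computed ourselves; as drawn, each is an electrocyclic ring opening of a cyclobutenone to a vinylketene, and each has a path that joins its two ends; all of them are computed here along the path that forms the new stereogenic double bond in the (Z) form, start from a cyclobutenone with a group at position 4, and have an alkyl group as their varied group; this reaction, of which the same holds, is not among them. At ωB97M-V/def2-TZVP//B3LYP-D3(BJ)/def2-SVP in the gas phase, all energies are electronic; a barrier counts from the minimum at the reactant end of the path. The card's barriers have a median of 31.8 kcal/mol, which is the card's estimate for this reaction; eight of ten lie between 25.5 kcal/mol and 37.3 kcal/mol. The card's test on itself: each member is left out in turn and given the median of the others; the mean absolute error is 3.9 kcal/mol, and 34% of the estimates lie within two kcal/mol. Computed for this reaction itself, the barrier is 32.2 kcal/mol. This barrier lies inside the span in which eight of ten of the card's barriers lie. The estimate is 0.4 kcal/mol too low; this miss is smaller than the card's mean error, 3.9 kcal/mol. At the saddle point, for C2-C6 eight of ten of the card's reactions have 2.10 Å to 2.17 Å; their median, the estimate, is 2.12 Å, and the calculation gives 2.27 Å, 0.15 Å from it. As judged by how far its bonds have changed, the saddle point is late.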